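In `C[C:6](Oc1ccccc1)=[CH2:4]`, C6 carries a methyl group and a phenoxy group, while C4 at the other end of the double bond is a bare methylene. In the peracid `C[C:10](=[O:3])[O:2][OH:5]`, O5 is the outer oxygen: it holds H5 and is bonded to O2, and O2 sits on C10, which also bears the carbonyl oxygen O3. The step runs like this: `C[C:6](Oc1ccccc1)=[CH2:4].C[C:10](=[O:3])[O:2][OH:5]>>C[C@@:6]1(Oc2ccccc2)[CH2:4][O:5]1.C[C:10]([OH:3])=[O:2]`. The step drawn here, read from left to right, is an epoxidation of an alkene by a peracid (the Prilezhaev reaction). Reading the two sides against each other, C4-O5, C6-O5 and H5-O3 form, while O5-H5 and O5-O2 break. C4-C6 drops to a single bond, C10-O3 drops to a single bond, and O2-C10 rises to a double bond.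

The forecaster reasoned that the lone pair of the ether oxygen would feed electron density into the double bond. The methyl group should add further donation. That should make this enol ether a better nucleophile than a simple hydrocarbon alkene, and its barrier should sit below that of an ordinary alkene with a simple peracid. The phenyl ring should pull some density back from the ether oxygen, so the lowering should stay moderate.

How high is the climb, then? For all that comes now, unless the sentence names something else, read every energy as electronic energy at ωB97M-V/def2-TZVP on geometries from B3LYP-D3(BJ)/def2-SVP in the gas phase and every barrier as measured from the separated molecules. The calculation finds a barrier of 19.6 kcal/mol above the separated molecules, in electronic energy at ωB97M-V/def2-TZVP//B3LYP-D3(BJ)/def2-SVP in the gas phase. The blind forecast of 10.0 kcal/mol for the barrier in electronic energy above the separated molecules at ωB97M-V/def2-TZVP//B3LYP-D3(BJ)/def2-SVP in the gas phase turned out 9.6 kcal/mol too low.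

From where is that climb counted? The minimum at the reactant end of the path is a complex of the two partners, and that gives a second starting point. From there the calculation arrives at a barrier of 25.0 kcal/mol above the complex of the two partners, in electronic energy at ωB97M-V/def2-TZVP//B3LYP-D3(BJ)/def2-SVP in the gas phase.

The structures can stay as they are while the method changes. Going through the methods on those structures, the barrier in electronic energy above the separated molecules in the gas phase, always with the saddle point and the minima on both sides as optimised at B3LYP-D3(BJ)/def2-SVP, comes to 6.8 kcal/mol at B3LYP-D3(BJ)/def2-SVP, 10.1 kcal/mol at B3LYP/6-31G(d), 8.5 kcal/mol at B3LYP-D3(BJ)/def2-TZVP, 15.7 kcal/mol at ωB97X-D/6-311+G(d,p) and 19.6 kcal/mol at ωB97M-V/def2-TZVP. Step by step, going from B3LYP-D3(BJ)/def2-SVP to B3LYP/6-31G(d)//B3LYP-D3(BJ)/def2-SVP, in electronic energy in the gas phase, raises the barrier, counted from the separated molecules, by 3.3 kcal/mol. Likewise, going from B3LYP-D3(BJ)/def2-SVP to B3LYP-D3(BJ)/def2-TZVP//B3LYP-D3(BJ)/def2-SVP, in electronic energy in the gas phase, raises the barrier, counted from the separated molecules, by 1.7 kcal/mol. In the same way, going from B3LYP-D3(BJ)/def2-SVP to ωB97X-D/6-311+G(d,p)//B3LYP-D3(BJ)/def2-SVP, in electronic energy in the gas phase, raises the barrier, counted from the separated molecules, by 8.9 kcal/mol.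

That leaves where the step ends up. The forecaster reasoned that two strong carbon-oxygen bonds and the acid's oxygen-hydrogen bond would outweigh the lost carbon-carbon pi bond and the weak oxygen-oxygen bond. Closing the ring should cost some of that gain, and the lost conjugation of the enol ether should trim it slightly. The forecaster expected a strongly exothermic step.

The path closes with a -53.4 kcal/mol reaction energy between the minima at the two ends of the path, in electronic energy at ωB97M-V/def2-TZVP//B3LYP-D3(BJ)/def2-SVP in the gas phase. Next comes a -53.9 kcal/mol reaction energy between the minima at the two ends of the path, in electronic energy at B3LYP-D3(BJ)/def2-SVP in the gas phase. The step also has a -51.5 kcal/mol reaction energy between the separate, relaxed molecules of the two sides, in electronic energy at ωB97M-V/def2-TZVP//B3LYP-D3(BJ)/def2-SVP in the gas phase. The blind forecast of -50.0 kcal/mol for the reaction energy in electronic energy between the separate, relaxed molecules of the two sides at ωB97M-V/def2-TZVP//B3LYP-D3(BJ)/def2-SVP in the gas phase turned out 1.5 kcal/mol too high, which counts as a hit.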